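The bonds to make, in `COC(=O)[CH:8]=[N+:2]=[N-:1].O=S(=O)(c1ccc(Cl)cc1)[C:4]#[N:6]>>COC(=O)[C@H:8]1[N:2]=[N:1][N:6]=[C:4]1S(=O)(=O)c1ccc(Cl)cc1`, are C8-C4 and N1-N6. The step drawn here, read from left to right, is a 1,3-dipolar cycloaddition of a diazo compound to a cyano group.

The molecule on the left, `COC(=O)[CH:8]=[N+:2]=[N-:1]`, is the methyl ester of diazoacetic acid. Its diazo unit is the chain of C8, N2 and N1. C8 is joined to N2 by a double bond, N2 carries the formal positive charge, and the end atom N1 carries the formal negative charge. C8 bears one hydrogen and the ester group, whose carbonyl carbon is bonded directly to it. The second molecule, `[N:6]#[C:4]S(=O)(=O)c1ccc(Cl)cc1`, is a sulfonyl cyanide, and its cyano group is the triple bond C4-N6. C4 is bonded to the sulfur of the sulfonyl group, and that sulfur carries two oxygens and a benzene ring with a chlorine para to the sulfur. N6 is the open end of the cyano group.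

Each new bond joins an end of the diazo chain to an end of the cyano group: carbon to carbon at C8-C4, nitrogen to nitrogen at N1-N6. No bond is drawn as breaking outright. C8-N2 drops to a single bond, and C4-N6, triple on the left, is a double bond on the right. The product, `COC(=O)[C@H:8]1[N:2]=[N:1][N:6]=[C:4]1S(=O)(=O)c1ccc(Cl)cc1`, holds a new five-membered ring and no formal charges. C8 now bears its hydrogen, the ester group, N2 and C4, and it is drawn as a stereocentre. C4 bears the sulfonyl group, C8 and its double bond to N6.

Both barriers count from the separated molecules, at B3LYP-D3(BJ)/def2-SVP, with geometries and harmonic frequencies of that level, as ideal gases at 298.15 K and 1 atm each; in this class two molecules meet at the saddle point. Zero-point energy, thermal enthalpy and entropy all change on the way up; the first two changes, and minus the temperature times the third, make the electronic barrier a free energy of activation. This step has an electronic barrier of 5.0 kcal/mol; in free energy it stands at 19.2 kcal/mol: a correction of +14.2 kcal/mol. Two molecules become one unit at the saddle point, so free motion turns into vibration: the entropy term alone comes to +13.6 kcal/mol. The class is counted over 57 steps: their median correction is +14.0 kcal/mol, and four in five of them fall between +12.5 kcal/mol and +14.7 kcal/mol; the step told here lies inside that range. The class's lesson for a further step: electronic barrier plus 14.0 kcal/mol for the barrier in free energy; a margin of 1.5 kcal/mol covered at least four in five counted steps. Checked on this step itself: 19.0 kcal/mol from the rule, 19.2 kcal/mol from the calculation, a distance of 0.2 kcal/mol, inside the margin. On the same geometries the more reliable ωB97M-V/def2-TZVP gives this step an electronic barrier of 13.0 kcal/mol.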